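A: Take the lactone `C[C@@H:2]1[O:4][C:1](=O)[CH2:3][CH:8]=[C:7]1c1cc(F)cc(F)c1` as drawn. C2 is a stereocentre: it carries a methyl group and a hydrogen, and it sits between the ring oxygen O4 and C7. C7 carries the difluorophenyl group and is doubly bonded to C8.

B: And the other side of the ring?

A: C8 carries one hydrogen and is joined to the methylene carbon C3. C3 is joined to the carbonyl carbon C1, and C1 closes back to O4. The ring holds six atoms.

B: What has to change?

A: C3-C1 breaks and C2-O4 breaks, and the ring opens. O4-C1 rises to a double bond, and that fragment leaves as carbon dioxide. C3-C8 and C7-C2 each rise to a double bond, and C8-C7 drops to a single bond.

B: Then where is the fork?

A: At the new double bond C7-C2. The bonds that change are the same on both paths, and the products differ in its geometry. One path ends in the Z-alkene `C=C/C(=C/C)c1cc(F)cc(F)c1`, the other in the E-alkene `C=C/C(=C\C)c1cc(F)cc(F)c1`, each beside carbon dioxide.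

B: What would one guess from the structures alone?

A: The forecaster reasoned that the two paths would differ in how the ring carries the methyl group on C2. It pictured that group either pseudo-axial over the ring or pseudo-equatorial in the ring plane. The forecaster reasoned that the over-the-ring methyl group would end up on the side of C8 and give the E-alkene. It reasoned that the in-plane methyl group would point outward and give the Z-alkene. It thought an inward methyl group should be pushed toward the hydrogen on C8 (a mistake, as that hydrogen points outward and the near one is on C3) and toward the departing carbon dioxide. The forecaster judged that the aryl ring could twist away from an outward methyl group. It expected the difluorophenyl group to act equally on both paths. The forecaster expected that the Z-alkene path would have the lower barrier, and it guessed a figure for the gap.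

For the energies, unless something else is named, an energy here is an electronic energy at ωB97M-V/def2-TZVP on geometries from B3LYP-D3(BJ)/def2-SVP in the gas phase, and a barrier is counted from the reactant at its lowest located minimum. The blind forecast that the Z-alkene path would have the lower barrier holds: the barrier in electronic energy above the reactant at its lowest located minimum at ωB97M-V/def2-TZVP//B3LYP-D3(BJ)/def2-SVP in the gas phase on the E-alkene path, 50.5 kcal/mol, is higher than that on the Z-alkene path, 43.4 kcal/mol. On the size of the gap, the blind forecast of 2.0 kcal/mol for the gap by which the Z-alkene path would lie below the other, both barriers taken in electronic energy above the reactant at its lowest located minimum at ωB97M-V/def2-TZVP//B3LYP-D3(BJ)/def2-SVP in the gas phase, came out 5.1 kcal/mol too small.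

B: Setting the two paths side by side?

A: The Z-alkene path is favoured over the E-alkene path, of the paths computed. The barrier in electronic energy above the reactant at its lowest located minimum at ωB97M-V/def2-TZVP//B3LYP-D3(BJ)/def2-SVP in the gas phase of the Z-alkene path lies 7.1 kcal/mol below that of the E-alkene path.

B: What does the Z-alkene transition state look like?

A: The optimised structure has lengths of 1.75 Å for C3-C1 and 2.19 Å for C2-O4 at the Z-alkene transition state.

B: And the E-alkene one?

A: There the calculation has lengths of 1.81 Å for C3-C1 and 2.20 Å for C2-O4 at the E-alkene transition state.

B: And in terms of bonding?

A: By bond order is meant the Wiberg bond order in the IAO basis, at B3LYP-D3(BJ)/def2-SVP. The share of its change in bond order that C3-C1 has made at the Z-alkene transition state, 34%, is smaller than that at the E-alkene transition state, 41%.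

B: Within each structure, how do the two breaking bonds compare?

A: At the Z-alkene transition state, C3-C1 is less advanced than C2-O4, and at the E-alkene transition state, C3-C1 is less advanced than C2-O4.

B: Across the two paths, what about C2-O4?

A: The two paths are about the same in the C2-O4 distance and the share of its change in bond order that C2-O4 has made, all at the transition state.

B: And C3-C1?

A: C3-C1 at the Z-alkene transition state, 1.75 Å, is shorter than that bond at the E-alkene transition state, 1.81 Å.

B: Where do the saddle points sit between the lactone and the products?

A: The transition state is central in both paths.

B: What about the products themselves?

A: The reaction energy in electronic energy between the separate, relaxed molecules of the two sides at ωB97M-V/def2-TZVP//B3LYP-D3(BJ)/def2-SVP in the gas phase on the Z-alkene path, 3.4 kcal/mol, is lower than that on the E-alkene path, 4.8 kcal/mol.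

B: And the barriers at the level that supplied the geometries?

A: The barrier in electronic energy above the reactant at its lowest located minimum at B3LYP-D3(BJ)/def2-SVP in the gas phase on the E-alkene path, 44.6 kcal/mol, is higher than that on the Z-alkene path, 38.4 kcal/mol.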